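Note to self, the pair as drawn. The 4-fluorophenyl member: `Fc1ccc([C:8]2=[CH:1][CH2:5]O[CH2:4]2)cc1>>Fc1ccc(-[c:8]2[cH:1][cH:5]o[cH:4]2)cc1.[H][H]`. The 2-chlorophenyl member: `Clc1ccccc1[C:8]1=[CH:1][CH2:5]O[CH2:4]1>>Clc1ccccc1-[c:8]1[cH:1][cH:5]o[cH:4]1.[H][H]`.

The pair shown is made of two reactions of a single class: from left to right as drawn, a loss of dihydrogen from a five-membered ring (a 1,4-elimination across the ring) each time.

Both members share one frame: a five-membered ring of four carbons and one oxygen, carrying a single aryl group, and the reacting atoms carry the same labels in both. On the left-hand side of each reaction stands one molecule, with C1-C8 drawn double and two hydrogens each on C5 and C4. On the right-hand side stand two molecules: the aryl furan and dihydrogen.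

The right-hand side has the H5-H4 bond, which forms. H5-C5 breaks and C4-H4 breaks, and C5 and C4 each keep one hydrogen. In the ring, C5-C1 rises to a double bond, C8-C4 rises to a double bond, and C1-C8 drops to a single bond.

The one changed group is the aryl group on C8, on both sides of the arrow: a phenyl ring with fluorine para to C8 in the 4-fluorophenyl member, and a phenyl ring with chlorine ortho to C8 in the 2-chlorophenyl member. C8 is itself an atom whose bonds change, through C1-C8 and C8-C4. It is next to C4, which gives up H4, and two bonds from C5, which gives up H5.

At neither level is a structure relaxed again: reactants and products stand as optimised at B3LYP-D3(BJ)/def2-SVP; both reaction energies are defined alike: the difference between the separate, relaxed molecules of the two sides, with the left-hand side subtracted; the reaction energies compared are electronic ones, for the gas phase; lower means more negative or less positive, and a lower member is named only where the two differ by more than 1.0 kcal/mol. At B3LYP-D3(BJ)/def2-SVP the 4-fluorophenyl member shows a reaction energy of 13.8 kcal/mol, the 2-chlorophenyl member one of 12.8 kcal/mol, 1.0 kcal/mol from each other: no lower member is named. Taken at ωB97M-V/def2-TZVP, the reaction energy is 15.0 kcal/mol in the 4-fluorophenyl member's case and 13.8 kcal/mol in the 2-chlorophenyl member's; the 2-chlorophenyl member's reaction energy is the lower of the two, by 1.2 kcal/mol. The difference, the 2-chlorophenyl member's reaction energy less the 4-fluorophenyl member's, is itself a reaction energy: that of a formal exchange, the 2-chlorophenyl member's reaction run forwards and the 4-fluorophenyl member's run backwards. As the level changes, the 4-fluorophenyl member's reaction energy shifts by +1.2 kcal/mol, the 2-chlorophenyl member's by +1.0 kcal/mol; that takes the difference from -1.0 kcal/mol to -1.2 kcal/mol: a change of 0.2 kcal/mol. Within the class (213 counted pairs from 178 reactions), signs aside, the median is 1.5 kcal/mol for a reaction energy's shift and 0.1 kcal/mol for a difference's change, and 0.3 kcal/mol bounds the change in eight pairs out of ten; a lower member is named at B3LYP-D3(BJ)/def2-SVP in 88 pairs; at ωB97M-V/def2-TZVP that member stays lower in 83, gives way in none, and the call is too close in 5; this pair was itself counted. For a pair of the class that was not counted, take the difference at ωB97M-V/def2-TZVP to be its value at B3LYP-D3(BJ)/def2-SVP: within 0.3 kcal/mol of that value eight times out of ten; the ranking is kept in 83 of 88 ranked pairs; for a single reaction energy the median shift is 1.5 kcal/mol, two times the difference's 0.1 kcal/mol or more; what is measured is the change of level, not the error of either level. For this pair the rule is off by 0.2 kcal/mol, a miss within the 0.3 kcal/mol that covers eight pairs in ten; at B3LYP-D3(BJ)/def2-SVP no lower member can be named, while at ωB97M-V/def2-TZVP the 2-chlorophenyl member lies lower.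

How often such an estimate holds was counted on some computed cases of the class; for further cases it may hold less often.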